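A: On the left side of `O=[S@:7]1[CH2:4][CH:3]=[CH:9][C@@H:5](c2ccc(Cl)cc2)[O:8]1>>O=[S:7]=[O:8].Clc1ccc(/[CH:5]=[CH:9]/[CH:3]=[CH2:4])cc1`, C5 carries the chlorophenyl ring and is bonded to O8, while C4 is a methylene end bonded to S7. S7 also carries a terminal oxygen, and C3 and C9 share the double bond of the drawn ring, which has six atoms.

B: What kind of step is this?

A: As drawn, from left to right, this step is a retro-hetero-Diels-Alder loss of sulfur dioxide from a sultine to a diene. The transition state is endo, and its reacting atoms form a ring of six atoms.

B: Which bonds must change?

A: C4-S7 and C5-O8 break. C3-C9 drops to a single bond. C4-C3 rises to a double bond, C9-C5 rises to a double bond, and O8-S7 rises to a double bond.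

B: How high would one guess the barrier from the structures alone?

A: The forecaster reasoned by analogy with rings of this type. It thought the chlorophenyl ring would trim the barrier a little.

B: And the energy of the whole step?

A: The forecaster reasoned that two sigma bonds would be traded for a pi bond and a strongly bound small molecule. It expected the diene to gain conjugation with the aryl ring. It expected the electronic balance to come close to thermoneutral, on the endothermic side.

B: So what comes out for the climb?

A: What follows is electronic energy at ωB97M-V/def2-TZVP on geometries from B3LYP-D3(BJ)/def2-SVP in the gas phase wherever nothing else is named, with each barrier counted from the reactant at its lowest located minimum. The calculation finds a barrier in electronic energy above the reactant at its lowest located minimum at ωB97M-V/def2-TZVP//B3LYP-D3(BJ)/def2-SVP in the gas phase that comes to 19.7 kcal/mol. On the height, the blind forecast of 27.0 kcal/mol for the barrier in electronic energy above the reactant at its lowest located minimum at ωB97M-V/def2-TZVP//B3LYP-D3(BJ)/def2-SVP in the gas phase was 7.3 kcal/mol too high.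

B: And the minimum at the reactant end of the path, as a starting point?

A: From that minimum the path has a barrier in electronic energy above the minimum at the reactant end of the path at ωB97M-V/def2-TZVP//B3LYP-D3(BJ)/def2-SVP in the gas phase that comes to 19.7 kcal/mol.

B: What happens on the same geometries with other levels?

A: The barrier in electronic energy above the reactant at its lowest located minimum in the gas phase, always with the saddle point and the minima on both sides as optimised at B3LYP-D3(BJ)/def2-SVP, comes to 16.3 kcal/mol at B3LYP-D3(BJ)/def2-SVP, 10.7 kcal/mol at B3LYP-D3(BJ)/def2-TZVP, 23.7 kcal/mol at M06-2X/6-31G(d), 19.7 kcal/mol at M06-2X/def2-TZVP and 19.7 kcal/mol at ωB97M-V/def2-TZVP.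

B: And against the level of the geometry itself?

A: Set against B3LYP-D3(BJ)/def2-SVP, B3LYP-D3(BJ)/def2-TZVP//B3LYP-D3(BJ)/def2-SVP lowers the barrier, counted from the reactant at its lowest located minimum, by 5.6 kcal/mol, both in electronic energy in the gas phase. Next, set against B3LYP-D3(BJ)/def2-SVP, M06-2X/6-31G(d)//B3LYP-D3(BJ)/def2-SVP raises the barrier, counted from the reactant at its lowest located minimum, by 7.4 kcal/mol, both in electronic energy in the gas phase. Then, set against B3LYP-D3(BJ)/def2-SVP, M06-2X/def2-TZVP//B3LYP-D3(BJ)/def2-SVP raises the barrier, counted from the reactant at its lowest located minimum, by 3.4 kcal/mol, both in electronic energy in the gas phase.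

B: Where does the step lead?

A: The path has a reaction energy in electronic energy between the minima at the two ends of the path at ωB97M-V/def2-TZVP//B3LYP-D3(BJ)/def2-SVP in the gas phase that comes to 3.0 kcal/mol. The same path has a reaction energy in electronic energy between the minima at the two ends of the path at B3LYP-D3(BJ)/def2-SVP in the gas phase that comes to 4.4 kcal/mol. The separated sides have a reaction energy in electronic energy between the separate, relaxed molecules of the two sides at ωB97M-V/def2-TZVP//B3LYP-D3(BJ)/def2-SVP in the gas phase that comes to 5.5 kcal/mol. The blind forecast of 4.0 kcal/mol for the reaction energy in electronic energy between the separate, relaxed molecules of the two sides at ωB97M-V/def2-TZVP//B3LYP-D3(BJ)/def2-SVP in the gas phase was 1.5 kcal/mol too low, which counts as a hit.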